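Which bonds change when these two molecules react, and how high is the climb on the way?

Let us take that slowly, and begin at the reactant end of the path, with the two molecules as drawn: `CO[Si:8]C.C[SiH:6](C)C1CC1>>CO[Si@@H:8](C)[Si:6](C)(C)C1CC1`. The step drawn here, read from left to right, is an insertion of a silylene into the Si-H bond of a hydrosilane.

Read the left side with me, atom by atom. In `CO[Si:8]C` the silicon atom Si8 carries two groups, a methoxy group and a methyl group, and nothing else. In `C[SiH:6](C)C1CC1` the silicon atom Si6 carries four: two methyl groups, a cyclopropyl group and the hydrogen H6. The ring of that cyclopropyl group has three carbon atoms.

Now read the right side in the same way. Si8 holds four partners: the methoxy group, the methyl group, Si6 and the former H6. Si6 also holds four: its two methyl groups, the cyclopropyl group and Si8. So Si8 goes from two partners to four, while Si6 has four on both sides, with H6 exchanged for Si8.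

Setting the two sides against each other gives the list of changes. Si8-Si6 forms as a new bond. Si8-H6 forms as a new bond too. Si6-H6 breaks. So two bonds form and one breaks, and H6 ends up on Si8. The methoxy, methyl and cyclopropyl groups keep their places on both sides, which means three atoms are all we have to watch.

The path runs in one stage. For our walk along it, here the level is B3LYP-D3(BJ)/def2-SVP in the gas phase, energies are told in electronic energy and a barrier is measured from the complex of the two partners, save where something else is named. Also, bond orders are Wiberg bond orders in the IAO basis.

Keep your eye on Si8, Si6 and H6: the point at 3% of the stretch of the path in which the bonds change has an electronic energy at B3LYP-D3(BJ)/def2-SVP in the gas phase of 3.1 kcal/mol above the complex of the two partners, with 3.24 Å for Si8-Si6 (bond order 0.09), 2.01 Å for Si8-H6 (0.17), 1.51 Å for Si6-H6 (0.75).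

Where does the transition state lie? 67% of the stretch of the path in which the bonds change lies before the transition state. Judged by how far the bond changes have come at the transition state, 55% on average (under 40% early, over 60% late), the transition state is central; the per cent of the stretch says where it lies on the way, which is another measure.

How high does it stand? The calculation finds a barrier that comes to 14.4 kcal/mol above the complex of the two partners, in electronic energy at B3LYP-D3(BJ)/def2-SVP in the gas phase. Beside it stands a barrier that comes to 11.6 kcal/mol above the complex of the two partners, in electronic energy at ωB97M-V/def2-TZVP//B3LYP-D3(BJ)/def2-SVP in the gas phase.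

Then look again at Si8-Si6, Si8-H6 and Si6-H6: the point at 76% of the stretch of the path in which the bonds change has an electronic energy at B3LYP-D3(BJ)/def2-SVP in the gas phase of 13.4 kcal/mol above the complex of the two partners, with 2.40 Å for Si8-Si6 (bond order 0.69), 1.66 Å for Si8-H6 (0.63), 1.83 Å for Si6-H6 (0.27).

The path goes on beyond the point at 76% of that stretch: the energy there is still 45.0 kcal/mol above the minimum at the product end of the path. The calculation gives a reaction energy of -31.6 kcal/mol between the minima at the two ends of the path, in electronic energy at B3LYP-D3(BJ)/def2-SVP in the gas phase.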